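The bonds to make and break stand in this reaction: `CN(C)c1ccc(-c2nc3c(s2)[C@H](O)C[N@+:4]([CH2:5][CH:9]=[CH2:3])([O-:7])C3)c(CO)c1>>CN(C)c1ccc(-c2nc3c(s2)[C@H](O)C[N:4]([O:7][CH2:3][CH:9]=[CH2:5])C3)c(CO)c1`. C3-O7 forms and C5-N4 breaks. Read left to right, the step is a [2,3]-sigmatropic shift of an N-allyl amine oxide.

In the reactant, N4 bears a formal plus charge and O7 a formal minus charge. O7 remains on N4 in the product, where both charges are gone. The allyl group is bonded to N4 through C5 in the reactant and to O7 through C3 in the product. C9-C5 turns into a double bond, and C3-C9 turns into a single bond. N4 is part of a ring and has two ring methylene neighbours: one joins the carbon that bears a hydroxyl group, and the other joins the thiazole ring. That thiazole carries an aryl group with a dimethylamino group and a hydroxymethyl group on it. None of these groups holds a bond that changes as drawn.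

How long are the two changing bonds at the saddle point? Two yardsticks come from the drawn sides of the step: the computation shows C5-N4 at 1.51 Å at the path's start, and C3-O7 measuring 1.43 Å in the path's last minimum. The saddle point shows 1.90 Å for C3-O7 and 1.98 Å for C5-N4 in the transition structure.

A second measure helps here: GFN2-xTB yielded the bond orders, of Wiberg's kind. What do the two bonds show on that measure? The calculation gives a bond order of 0.47 for C3-O7 at the saddle and a bond order of 0.35 for C5-N4. And the allyl carbons between them? Here the optimised structure has a bond order of 1.49 for C9-C5 and a bond order of 1.40 for C3-C9.

How high is the step, and where does it finish? The origin of energies and geometries is OrbMol v2 (a neural network potential). For the height, energies are gas-phase electronic energy, counted from the minimum at the start of the path, if nothing else is said. This step has a barrier of 24.6 kcal/mol. It closes with a reaction energy that comes to -8.4 kcal/mol from start to end of the path. The barrier is that of one starting conformer. The potential was built to copy ωB97M-V/def2-TZVPD. A fit to DFT on related steps lowered the energy of the saddle point by three tenths of a kcal/mol.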